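Student: From the one reactant `[CH3:7][C:6](=O)[CH:9]=[C:1](N)[NH2:4]`, which bonds does each of the two channels change, and how high does each barrier come out?

Tutor: Let us read the drawing before any number. With labels the reactant is `N[C:1](N)=[CH:9][C:6](=O)[CH3:7]`. C1 carries two amino groups and is double-bonded to C9. C9 bears one hydrogen and is bonded to the carbonyl carbon C6. C6 in turn holds the oxygen and the methyl carbon C7. One of the two amino nitrogens on C1 gets the label N4 in the second channel.

Here is the fork. Channel 1 is `N[C:1](N)=[CH:9][C:6](=O)[CH3:7]>>N[C:1](N)([CH:9]=[C:6]=O)[CH3:7]`. C7-C6 breaks and C7-C1 forms, and the single product `CC(N)(N)C=C=O` has the methyl group on the carbon that bears both amino groups. Channel 2 is `C[C:6](=O)[CH:9]=[C:1](N)[NH2:4]>>C[C:6](=O)[NH2:4].N[C:1]#[CH:9]`. C6-N4 forms, while C6-C9 breaks and C1-N4 breaks, giving two molecules, `CC(N)=O` and `C#CN`. In each channel the reacting atoms form a ring of four atoms at the transition state.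

What would one think from the structures alone? A forecaster who saw no numbers reasoned that a methyl group has no lone pair to help it shift sideways. It reasoned that the receiving carbon, with its two amino groups, should be a poor place for an incoming carbon. It thought that the first channel's product would give little driving force. For the second channel the forecaster argued that nitrogen would bring a lone pair to the carbonyl carbon, and that the oxygen could take up electron density. The forecaster judged that the amide and the amino-substituted alkyne should both be well stabilised products, which is mistaken for the alkyne, since a primary ynamine is a reactive, high-energy molecule. The forecaster expected that the second channel would have the lower barrier by a clear gap.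

Now the saddle points themselves. A word on the measures: charges are IAO charges and bond orders are Wiberg bond orders in the IAO basis, at B3LYP-D3(BJ)/def2-SVP on the data set's geometries. For the methyl shift, C7-C1 stands at 35% of its change in bond order at the transition state of channel 1, and C7-C6 stands at 65% of its change in bond order. The charges there include -0.61 e on C7, 0.39 e on C6 and 0.35 e on C1. For the fragmentation, C6-N4 stands at 65% of its change in bond order at the transition state of channel 2, and C6-C9 stands at 35% of its change in bond order. The third changing bond belongs here too: C1-N4 stands at 77% of its change in bond order. Setting these side by side, at the transition state of channel 2, C6-N4 is further along than C6-C9, and at the transition state of channel 2, C6-C9 is less advanced than C1-N4. The nitrogen being handed over carries -0.56 e on N4 at the transition state of channel 2, and the carbon receiving it 0.40 e on C6. On where the saddle points stand between the two sides: the transition state is central in both channels.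

For the energies we need a convention: the level is B3LYP-D3/TZVP in the gas phase and the energies are given in electronic energy, unless something else is named; a barrier is counted from the reactant as the data set optimised it on its own. The energies are the RGD1 data set's own, at B3LYP-D3/TZVP; the set assigned each saddle point to its reaction with a trained classifier and reports no path followed from any of them at a DFT level; bond orders and charges are ours, at B3LYP-D3(BJ)/def2-SVP on the data set's geometries. On the two barriers: the blind forecast that channel 2 would have the lower barrier does not hold: the barrier in electronic energy at B3LYP-D3/TZVP in the gas phase (above the reactant as the data set optimised it on its own) on channel 2, 90.1 kcal/mol, is higher than that on channel 1, 75.9 kcal/mol. On the difference, the calculation gives that the barrier in electronic energy at B3LYP-D3/TZVP in the gas phase (above the reactant as the data set optimised it on its own) of channel 2 lies 14.2 kcal/mol above that of channel 1. On the size of that gap: the blind forecast of 25.0 kcal/mol for the gap by which channel 2 would lie below the other, both barriers taken in electronic energy at B3LYP-D3/TZVP in the gas phase (above the reactant as the data set optimised it on its own), came out 39.2 kcal/mol too large. On the product sides, the calculation finds that the reaction energy in electronic energy at B3LYP-D3/TZVP in the gas phase (between the molecules of the two sides, each as the data set optimised it on its own) on channel 1, 28.9 kcal/mol, is lower than that on channel 2, 46.1 kcal/mol. As for the verdict between the two, channel 1 is favoured over channel 2, of the channels that the data set holds from this reactant.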